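The bonds to be made and broken in `C[Se@@:8](=[O:7])[CH2:2][CH2:5]c1cccc(Cl)c1>>C[Se:8][OH:7].Clc1cccc([CH:5]=[CH2:2])c1` are three: H5-O7 is new on the product side, while H5-C5 and C2-Se8 are gone. As drawn, from left to right, this step is a selenoxide syn elimination. The reactant is a single neutral molecule, drawn with no formal charges. Its selenium atom, Se8, carries a methyl group, the oxygen O7 by a double bond, and the methylene carbon C2, and the drawing gives Se8 a defined configuration. C2 is joined to C5, a second methylene carbon, which carries H5 and one further hydrogen. C5 also bears an aromatic ring, and a chlorine atom stands meta to that point of attachment. In the reactant, O7 and H5 are separated by the chain Se8, C2, C5, and the new bond joins the two ends of that chain. Two molecules stand on the product side. In the selenium-containing one, Se8 is bonded to a methyl group and by a single bond to O7, and O7 carries the former H5 as a hydroxyl group. This product has no stereo mark at Se8. The other product is a styrene with chlorine meta to the vinyl group: C5-C2 rises to a double bond, C2 is a methylene end, and C5 holds the aromatic ring and one hydrogen. A reaction energy is the difference between the separate, relaxed molecules of the two sides; electronic energies in the gas phase are used throughout; both levels are run on one set of geometries, from B3LYP-D3(BJ)/def2-SVP. At B3LYP/def2-SVP this step's reaction energy is -5.7 kcal/mol; at B3LYP-D3(BJ)/def2-SVP it is 1.8 kcal/mol, a shift of +7.5 kcal/mol; the two levels give the reaction energy opposite signs. In this class, with 99 steps counted, shifts run from +6.4 kcal/mol to +11.7 kcal/mol in eight cases of ten, with a median of +8.2 kcal/mol; among those counted, this step lies inside that span. Given a further step of the class, the estimate of the reaction energy at B3LYP-D3(BJ)/def2-SVP is the value at B3LYP/def2-SVP plus 8.2 kcal/mol, give or take 3.5 kcal/mol, that span's farthest reach from its median; the margin tells how well the one level can stand in for the other in this class, not how accurate either is. This step by the rule: -5.7 kcal/mol plus 8.2 kcal/mol comes to 2.5 kcal/mol; at B3LYP-D3(BJ)/def2-SVP the calculation gives 1.8 kcal/mol, 0.7 kcal/mol away, inside the margin.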